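A: Look at the groups in `c1ccc(O[C@@H:3]2[CH2:2][C:6](c3ccccc3)=[N:9]2)cc1>>c1ccc(O/[CH:3]=[N:9]/[C:6](c2ccccc2)=[CH2:2])cc1`. In the reactant the four-membered ring holds C2, C3, N9 and C6. C3 carries the phenoxy group and one hydrogen, C6 carries the phenyl group, and C2 is a methylene with two hydrogens, bonded to both of them.

B: And which bonds change on the way to the right-hand side?

A: C2-C3 breaks, which opens the ring. N9-C3 rises to a double bond, C2-C6 rises to a double bond, and C6-N9 drops to a single bond. The methylene ends up as a terminal carbon on C6, and the phenoxy group stays on C3. The step drawn here, read from left to right, is a four-electron ring opening of a 1-azetine.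

B: Then some questions are open. How high is the barrier for breaking C2-C3, and how far does its number differ from level to level? Where does the reaction energy stand?

A: Start where the structures were found: the saddle point and the minima on both sides were optimised at B3LYP-D3(BJ)/def2-SVP, in the gas phase. Barriers are counted from the reactant at its lowest located minimum; unless something else is named they are given in electronic energy, in the gas phase, at B3LYP-D3(BJ)/def2-SVP. For this step the calculation gives a barrier of 25.2 kcal/mol in electronic energy above the reactant at its lowest located minimum at B3LYP-D3(BJ)/def2-SVP in the gas phase and a -8.4 kcal/mol reaction energy in electronic energy between the separate, relaxed molecules of the two sides at B3LYP-D3(BJ)/def2-SVP in the gas phase.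

B: Every other level is a single point on those structures, then. What comes out at B3LYP/def2-SVP?

A: That single point delivers a barrier of 26.1 kcal/mol in electronic energy above the reactant at its lowest located minimum at B3LYP/def2-SVP//B3LYP-D3(BJ)/def2-SVP in the gas phase and a -7.3 kcal/mol reaction energy in electronic energy between the separate, relaxed molecules of the two sides at B3LYP/def2-SVP//B3LYP-D3(BJ)/def2-SVP in the gas phase. Set against B3LYP-D3(BJ)/def2-SVP, B3LYP/def2-SVP//B3LYP-D3(BJ)/def2-SVP moves the barrier, counted from the reactant at its lowest located minimum, by 0.9 kcal/mol, which counts as about the same, both in electronic energy in the gas phase.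

B: Now a different basis set: what stands at B3LYP/6-31G(d)?

A: Here the calculation returns a barrier of 26.5 kcal/mol in electronic energy above the reactant at its lowest located minimum at B3LYP/6-31G(d)//B3LYP-D3(BJ)/def2-SVP in the gas phase and a -5.6 kcal/mol reaction energy in electronic energy between the separate, relaxed molecules of the two sides at B3LYP/6-31G(d)//B3LYP-D3(BJ)/def2-SVP in the gas phase. Set against B3LYP-D3(BJ)/def2-SVP, B3LYP/6-31G(d)//B3LYP-D3(BJ)/def2-SVP raises the barrier, counted from the reactant at its lowest located minimum, by 1.3 kcal/mol, both in electronic energy in the gas phase.

B: Next a different name altogether, M06-2X/def2-TZVP. What does it show for this ring opening?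

A: This single point carries a barrier of 28.5 kcal/mol in electronic energy above the reactant at its lowest located minimum at M06-2X/def2-TZVP//B3LYP-D3(BJ)/def2-SVP in the gas phase and a -4.5 kcal/mol reaction energy in electronic energy between the separate, relaxed molecules of the two sides at M06-2X/def2-TZVP//B3LYP-D3(BJ)/def2-SVP in the gas phase. Set against B3LYP-D3(BJ)/def2-SVP, M06-2X/def2-TZVP//B3LYP-D3(BJ)/def2-SVP raises the barrier, counted from the reactant at its lowest located minimum, by 3.3 kcal/mol, both in electronic energy in the gas phase.

B: Two single points remain. Take them in turn.

A: The first has a barrier of 29.7 kcal/mol in electronic energy above the reactant at its lowest located minimum at ωB97X-D/6-311+G(d,p)//B3LYP-D3(BJ)/def2-SVP in the gas phase and a -1.9 kcal/mol reaction energy in electronic energy between the separate, relaxed molecules of the two sides at ωB97X-D/6-311+G(d,p)//B3LYP-D3(BJ)/def2-SVP in the gas phase. Set against B3LYP-D3(BJ)/def2-SVP, ωB97X-D/6-311+G(d,p)//B3LYP-D3(BJ)/def2-SVP raises the barrier, counted from the reactant at its lowest located minimum, by 4.5 kcal/mol, both in electronic energy in the gas phase. The second has a barrier of 29.5 kcal/mol in electronic energy above the reactant at its lowest located minimum at ωB97X-D/def2-TZVP//B3LYP-D3(BJ)/def2-SVP in the gas phase and a -2.6 kcal/mol reaction energy in electronic energy between the separate, relaxed molecules of the two sides at ωB97X-D/def2-TZVP//B3LYP-D3(BJ)/def2-SVP in the gas phase. Set against B3LYP-D3(BJ)/def2-SVP, ωB97X-D/def2-TZVP//B3LYP-D3(BJ)/def2-SVP raises the barrier, counted from the reactant at its lowest located minimum, by 4.3 kcal/mol, both in electronic energy in the gas phase.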